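Here is the step as drawn: `C1(=C(c2cc(ccc2SC1)C)Cl)C[N:2]1CCCCC1.C[CH2:6][Br:1]>>c12c(C(Cl)=C(CS1)C[N+:2]1([CH2:6]C)CCCCC1)cc(cc2)C.[Br-:1]`

Look at what sits on and around the reacting atoms. In the substrate, N2 carries three carbons and no hydrogen: two ring methylene groups and a third methylene that joins it to a carbon-carbon double bond. The other carbon of that double bond bears the chlorine. In the bromoethane, C6 is a methylene group that carries a methyl group and Br1. The chlorine, the ring sulfur and the methyl group on the benzene ring appear unchanged on the product side.

As drawn, the step is a substitution of halide by a tertiary amine.

Two bonds change, both at C6: N2-C6 forms and C6-Br1 breaks. On the product side N2 bears a positive charge with four carbons on it, and Br1 stands alone as bromide.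

The practical questions are plain enough. How long are these two bonds at the saddle point? How much of each bond is present there? Which partner gives up electrons? And what does the step cost?

Take the lengths. For the breaking bond, compare a C6-Br1 distance of 1.96 Å in the path's first minimum with a C6-Br1 length of 2.53 Å in the transition state. The new bond comes in at an N2-C6 distance of 2.04 Å in the transition structure, against an N2-C6 distance of 1.52 Å at the path's product end.

For the next two answers, the charges and the Wiberg bond orders stem from GFN2-xTB. The calculation assigns N2-C6 with a bond order of 0.33 at the saddle point and C6-Br1 with a bond order of 0.54.

As for the electrons, the substrate has given up charge at the transition state, and the bromoethane has taken up charge at the saddle point.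

That leaves the cost. For the energy, gas-phase electronic energy is meant, counted from the separate molecules, unless noted. OrbMol v2 (a neural network potential) yielded the energies and geometries. The step carries a 22.3 kcal/mol barrier. The path started from one initial conformer. The potential mimics ωB97M-V/def2-TZVPD.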